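The new bonds to be made in `c1ccc([N+:5](=[CH2:6])[O-:1])cc1.CC/[CH:9]=[CH:8]/C=O>>CC[C@@H:9]1[CH2:6][N:5](c2ccccc2)[O:1][C@H:8]1C=O` are C6-C9 and O1-C8. As drawn, from left to right, this step is a 1,3-dipolar cycloaddition of a nitrone to an alkene. C6-N5 and C9-C8 each drops to a single bond. The nitrone brings three reacting atoms in a chain, C6, N5 and O1. C6 is a methylene end, doubly bonded to N5. N5 carries a formal positive charge and a phenyl ring, and O1, singly bonded to N5, carries a formal negative charge. The second molecule is an unsaturated aldehyde with a chain of five carbons, and it brings two reacting atoms, C9 and C8, joined by its double bond. C9 bears an ethyl group and one hydrogen, and C8 bears the aldehyde group and one hydrogen. The ethyl and aldehyde groups stand trans across that double bond as drawn. The pairing of atoms is fixed by the labels: the methylene end C6 bonds to the ethyl-bearing carbon C9, and the oxygen O1 bonds to the aldehyde-bearing carbon C8. At the saddle point the reacting atoms form a ring of five atoms, and the transition state is endo, with the aldehyde's carbonyl group turned s-cis to the reacting double bond beside it. The product holds a new five-membered ring that contains the nitrogen and the oxygen side by side, and the formal charges on N5 and O1 are gone. N5 bears the phenyl ring, and C6 is a ring methylene. C8 and C9 are drawn as stereocentres, C9 with its ethyl group and C8 with its aldehyde group. Gas phase, electronic energies, barriers from the complex of the two partners; the geometries come from B3LYP-D3(BJ)/def2-SVP. The two molecules first bind to a complex that lies 8.0 kcal/mol below them at B3LYP-D3(BJ)/def2-SVP; from the separated molecules the saddle point stands at 0.5 kcal/mol: the barriers here count from the complex, where the climb starts. The depth of the complex is no sharp number here: in a double-zeta basis close partners borrow each other's basis functions, and that lowers both the complex and the transition state by a few kcal/mol against the separated molecules. 8.5 kcal/mol at B3LYP-D3(BJ)/def2-SVP, 11.5 kcal/mol at B3LYP-D3(BJ)/def2-TZVP: this step's barrier moves by +3.0 kcal/mol between the two. For that change the class's median is +2.5 kcal/mol over 386 steps computed alike; eight of ten lie between +1.7 kcal/mol and +3.1 kcal/mol; this step lies inside that span. The barrier at B3LYP-D3(BJ)/def2-SVP with the class's median added came within 0.8 kcal/mol of the barrier at B3LYP-D3(BJ)/def2-TZVP in eight of ten or more of these steps: allow for as much on a next step of the class. On this step itself 8.5 kcal/mol with the median added gives 11.0 kcal/mol, 0.5 kcal/mol from the 11.5 kcal/mol at B3LYP-D3(BJ)/def2-TZVP: within that allowance; without the median added the miss is 3.0 kcal/mol; this step is one of the 386 steps counted.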